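`C1CC1[N+:6](=[CH2:4])[O-:7].C[C:8](C(F)(F)F)=[CH2:1]`

The ring of atoms in which the bonds change at the saddle point has five members, C4, N6, O7, C8 and C1, and they come from this step: `C1CC1[N+:6](=[CH2:4])[O-:7].C[C:8](C(F)(F)F)=[CH2:1]>>C[C@@:8]1(C(F)(F)F)[O:7][N:6](C2CC2)[CH2:4][CH2:1]1`. The step drawn here, read from left to right, is a 1,3-dipolar cycloaddition of a nitrone to an alkene. One partner is `[CH2:4]=[N+:6]([O-:7])C1CC1`: C4 is a methylene end double-bonded to N6, N6 carries the formal plus charge and the cyclopropyl group, and O7 carries the formal minus charge. The other partner is `[CH2:1]=[C:8](C)C(F)(F)F`: C1 is a methylene end double-bonded to C8, and C8 holds a methyl group and a trifluoromethyl group. Reading across to `C[C@:8]1(C(F)(F)F)[CH2:1][CH2:4][N:6](C2CC2)[O:7]1`, two bonds form, C4-C1 and O7-C8. C4-N6 drops to a single bond, and C1-C8 drops to a single bond. The formal charges are gone in the product, the cyclopropyl group stays on N6, and C8 is now a stereocentre. The saddle point here has the exo shape, with methyl as the reference group.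

That saddle point and the minima on both sides were optimised at B3LYP-D3(BJ)/def2-SVP in the gas phase. Every other level here is a single point on those geometries. Somebody who wants to make this ring has three plain questions. How high is the climb to the saddle point? How much energy comes out on the way to the product? And how far do those two answers differ from level to level?

The level is B3LYP-D3(BJ)/def2-SVP in the gas phase, the energies are given in electronic energy and a barrier is counted from the separated molecules, unless something else is named. The optimising level itself gives a barrier of 5.1 kcal/mol at B3LYP-D3(BJ)/def2-SVP in the gas phase, in electronic energy, above the separated molecules. For the whole step it gives a reaction energy of -33.8 kcal/mol at B3LYP-D3(BJ)/def2-SVP in the gas phase, in electronic energy, between the separate, relaxed molecules of the two sides.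

The next level changes the functional and keeps the basis set. Here the calculation arrives at a barrier of 7.4 kcal/mol at ωB97X-D/def2-SVP//B3LYP-D3(BJ)/def2-SVP in the gas phase, in electronic energy, above the separated molecules. Its figure for the whole step is a reaction energy of -40.9 kcal/mol at ωB97X-D/def2-SVP//B3LYP-D3(BJ)/def2-SVP in the gas phase, in electronic energy, between the separate, relaxed molecules of the two sides. With B3LYP-D3(BJ)/def2-SVP as the reference, ωB97X-D/def2-SVP//B3LYP-D3(BJ)/def2-SVP gives a barrier, counted from the separated molecules, that is 2.3 kcal/mol higher, in electronic energy in the gas phase.

The last level keeps that functional and changes the basis set. That single point yields a barrier of 13.5 kcal/mol at ωB97X-D/def2-TZVP//B3LYP-D3(BJ)/def2-SVP in the gas phase, in electronic energy, above the separated molecules. For the whole step it yields a reaction energy of -34.1 kcal/mol at ωB97X-D/def2-TZVP//B3LYP-D3(BJ)/def2-SVP in the gas phase, in electronic energy, between the separate, relaxed molecules of the two sides. With B3LYP-D3(BJ)/def2-SVP as the reference, ωB97X-D/def2-TZVP//B3LYP-D3(BJ)/def2-SVP gives a barrier, counted from the separated molecules, that is 8.4 kcal/mol higher, in electronic energy in the gas phase.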